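At first sight of the structures the forecaster thought of the lactone bridge. The step as drawn is `C[C:8]1=[CH:9][C@@H:11]2[C:6](=O)[O:1][C@H:3]1[CH:2]=[C:5]2c1ncco1>>C[c:8]1[cH:9][cH:11][c:5](-c2ncco2)[cH:2][cH:3]1.O=[C:6]=[O:1]`. The step drawn here, read from left to right, is a retro-Diels-Alder loss of carbon dioxide from the bicyclic adduct of a 2-pyrone and an alkyne.

Start with the left side of that drawing. The atoms C8, C9, C11, C5, C2 and C3 make up a six-membered carbon ring, with one double bond between C8 and C9 and another between C2 and C5. A methyl group hangs on C8 and an oxazolyl group on C5. C11 and C3 are the bridgeheads, and a two-atom bridge ties them together: C6, which carries the carbonyl oxygen, is joined to C11, O1 is joined to C3, and C6 and O1 are bonded to each other. On the right side the same six carbons form a benzene ring, and the bridge has left as carbon dioxide. Two bonds break, C11-C6 and C3-O1.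

The forecaster reasoned that the new aromatic ring and the very stable carbon dioxide would give the step a large driving force. It reasoned that the new ring would already be felt at the transition state, and that this should ease the climb. The forecaster reasoned that the polar C3-O1 would be the weaker link in this fragmentation, since the leaving oxygen could stabilise charge. It expected C11-C6 to end up the longer of the two at the transition state, since that bond would start out longer. The forecaster concluded that the strong driving force should make the transition state early.

Now for the energy. Barriers are counted from the minimum at the reactant end of the path; unless something else is named they are given in electronic energy, in the gas phase, at ωB97M-V/def2-TZVP//B3LYP-D3(BJ)/def2-SVP. A chemist looks first at the two ends of the path. The step comes with a reaction energy of -47.0 kcal/mol in electronic energy between the minima at the two ends of the path at ωB97M-V/def2-TZVP//B3LYP-D3(BJ)/def2-SVP in the gas phase. Next comes the medium. Going from the gas phase to a conductor-like polarizable continuum model of acetonitrile at B3LYP-D3(BJ)/def2-SVP, in electronic energy, lowers the barrier, counted from the reactant at its lowest located minimum, by 1.2 kcal/mol. Going from the gas phase to the SMD (solvation model based on density) continuum model of toluene at B3LYP-D3(BJ)/def2-SVP, in electronic energy, moves the barrier, counted from the reactant at its lowest located minimum, by 0.4 kcal/mol, which counts as about the same. Then the height of the climb, level by level. The barrier in electronic energy above the minimum at the reactant end of the path in the gas phase, always with the saddle point and the minima on both sides as optimised at B3LYP-D3(BJ)/def2-SVP, comes to 14.7 kcal/mol at B3LYP-D3(BJ)/def2-SVP, 20.0 kcal/mol at M06-2X/6-311+G(d,p), 18.1 kcal/mol at ωB97X-D/6-311+G(d,p), 18.5 kcal/mol at ωB97X-D/def2-TZVP and 19.8 kcal/mol at ωB97M-V/def2-TZVP. The blind forecast of 27.0 kcal/mol for the barrier in electronic energy above the minimum at the reactant end of the path at ωB97M-V/def2-TZVP//B3LYP-D3(BJ)/def2-SVP in the gas phase lies 7.2 kcal/mol over the calculated value.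

Back to the bridge and its two ends. The lactone has C11-C6 measuring 1.55 Å at the reactant end of the path and C3-O1 measuring 1.46 Å. The optimised saddle point shows C11-C6 measuring 1.73 Å at the transition state. The forecast of 2.15 Å for C11-C6 is 0.42 Å longer than the calculated value. The other end of the bridge comes out as C3-O1 measuring 1.94 Å. The forecast of 2.05 Å for C3-O1 is 0.11 Å longer than the calculated value and counts as a hit. The guess that C11-C6 would end up the longer of the two at the transition state does not hold.

Lengths tell one part of the story, and the bonds of the whole skeleton tell the rest. Bond orders are Wiberg bond orders in the IAO basis and charges are IAO charges, at B3LYP-D3(BJ)/def2-SVP. The two drawn double bonds of the lactone stand as C9-C8 with a bond order of 1.69 at the transition state and C5-C2 with a bond order of 1.59. At one bridgehead the ring bonds drawn single show C11-C9 with a bond order of 1.09 and C11-C5 with a bond order of 1.07. At the other bridgehead the same kind of bond shows C8-C3 with a bond order of 1.13 and C3-C2 with a bond order of 1.20. Inside the departing bridge the calculation has O1-C6 with a bond order of 1.39.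

That leaves the two bonds that break. C11-C6 has covered 26% of the way to its product bond order. C3-O1 has covered 51% of the way to its product bond order. Along the path C11-C6 lags behind C3-O1. On average the two breaking bonds stand at 38% of their change in bond order at the transition state. The step has a synchronicity of 0.68 at the transition state. Along the path the bonds change in one stage. As for where the saddle point lies on the path, the blind forecast that the transition state would be early holds: this is an early transition state.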